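I start with the drawing and nothing else. The reactant is the bicycle `Fc1cccc([C@:2]23O[C@H:9]([CH:4]=[CH:8]2)[C:1](C(F)(F)F)=[C:3]3C(F)(F)F)c1`. An oxygen bridges C2 and C9. C2 carries the fluorinated aryl ring, and C9 carries one hydrogen. Two carbon bridges also run between C2 and C9, and each holds a double bond. One runs through C8 and C4, and each of those carbons bears one hydrogen. The other runs through C3 and C1, and each of those carbons bears a trifluoromethyl group. So C3 stands beside the aryl-bearing C2, and C1 stands beside C9.

Now the fork. Either carbon bridge can leave, and each loss breaks two bonds. I take the bridge with the trifluoromethyl groups: `Fc1cccc([C@:2]23O[C@H:9]([CH:4]=[CH:8]2)[C:1](C(F)(F)F)=[C:3]3C(F)(F)F)c1>>Fc1cccc(-[c:2]2o[cH:9][cH:4][cH:8]2)c1.FC(F)(F)[C:1]#[C:3]C(F)(F)F`. C2-C3 and C9-C1 break. C1-C3 rises to a triple bond, and that carbon pair departs as the fluorinated alkyne. In the ring that stays, C2-C8 and C4-C9 rise to double bonds, and C8-C4 drops to a single bond.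

Now the bare bridge: `Fc1cccc([C@:2]23O[C@H:9]([CH:4]=[CH:8]2)[C:1](C(F)(F)F)=[C:3]3C(F)(F)F)c1>>Fc1cccc(-[c:2]2o[cH:9][c:1](C(F)(F)F)[c:3]2C(F)(F)F)c1.[CH:8]#[CH:4]`. C2-C8 and C9-C4 break. C4-C8 rises to a triple bond, and that pair departs as acetylene. In the ring that stays, C2-C3 and C1-C9 rise to double bonds, and C3-C1 drops to a single bond. Either way, a five-membered ring with one oxygen remains, with the aryl group still on C2.

What would one expect from these structures alone? The forecaster reasoned that the deciding question would be how well each departing fragment could stabilise the transition state. It reasoned that the trifluoromethyl groups would pull down the pi system forming in the departing alkyne. The forecaster argued that the oxygen and the aryl group would give the other fragment a high-lying filled orbital. It expected a donor-acceptor interaction between that electron-rich ring and the electron-poor alkyne. The forecaster reasoned that bare acetylene would offer almost no low-lying orbital. It thought that a ring bearing two trifluoromethyl groups would be a poorer donor. The forecaster expected that the bridge with the trifluoromethyl groups would leave over the lower barrier. It guessed a definite size for the gap as well.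

I need an energy scale now. What follows is electronic energy at ωB97M-V/def2-TZVP on geometries from B3LYP-D3(BJ)/def2-SVP in the gas phase wherever nothing else is named, with each barrier counted from the reactant at its lowest located minimum. The order of the two barriers: the blind forecast that the loss of more substituted bridge path would have the lower barrier holds: the barrier in electronic energy above the reactant at its lowest located minimum at ωB97M-V/def2-TZVP//B3LYP-D3(BJ)/def2-SVP in the gas phase on the loss of less substituted bridge path, 39.8 kcal/mol, is higher than that on the loss of more substituted bridge path, 35.7 kcal/mol. The blind forecast of 5.0 kcal/mol for the gap by which the loss of more substituted bridge path would lie below the other, both barriers taken in electronic energy above the reactant at its lowest located minimum at ωB97M-V/def2-TZVP//B3LYP-D3(BJ)/def2-SVP in the gas phase, came out 0.9 kcal/mol too large, which counts as a hit.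

Next I follow each path to its saddle point, and I begin with the trifluoromethyl bridge. Bond orders are Wiberg bond orders in the IAO basis, at B3LYP-D3(BJ)/def2-SVP. C2-C3 stands at 71% of its change in bond order at the transition state of the loss of more substituted bridge path, and C9-C1 stands at 54% of its change in bond order. On average the two breaking bonds stand at 62% of their change in bond order. As for its place along the path, the transition state of the loss of more substituted bridge path is late.

The same walk for the bare bridge. C2-C8 stands at 62% of its change in bond order at the transition state of the loss of less substituted bridge path, and C9-C4 stands at 55% of its change in bond order. On average the two breaking bonds stand at 59% of their change in bond order. Its place along the path is plain too: the transition state of the loss of less substituted bridge path is central.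

I commit to the comparison now. The loss of more substituted bridge path is favoured over the loss of less substituted bridge path, of the paths computed. In numbers, the barrier in electronic energy above the reactant at its lowest located minimum at ωB97M-V/def2-TZVP//B3LYP-D3(BJ)/def2-SVP in the gas phase of the loss of more substituted bridge path lies 4.1 kcal/mol below that of the loss of less substituted bridge path.

What sets the two saddle points apart? I ask one question at a time, and I begin with the overall progress of the breaking bonds. The mean share of their change in bond order that the two breaking bonds have made at the transition state of the loss of less substituted bridge path, 59%, and that at the transition state of the loss of more substituted bridge path, 62%, are about the same. Then the synchronicity: the synchronicity at the transition state of the loss of more substituted bridge path, 0.87, is smaller than that at the transition state of the loss of less substituted bridge path, 0.94. I move on to the separated products. The reaction energy in electronic energy between the separate, relaxed molecules of the two sides at ωB97M-V/def2-TZVP//B3LYP-D3(BJ)/def2-SVP in the gas phase on the loss of less substituted bridge path, 14.6 kcal/mol, is lower than that on the loss of more substituted bridge path, 23.6 kcal/mol. One check remains, on the energies from the geometry calculation itself. The barrier in electronic energy above the reactant at its lowest located minimum at B3LYP-D3(BJ)/def2-SVP in the gas phase on the loss of more substituted bridge path, 28.6 kcal/mol, is lower than that on the loss of less substituted bridge path, 34.0 kcal/mol.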